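Before any number is trusted, what do the drawn structures say? In `O=[C:5]=[CH:9]Cl` the carbon C5 carries the oxygen of the cumulated system and is doubly bonded to C9, which bears a chlorine and a hydrogen. In `CCO[CH:8]=[CH2:3]` the carbon C8 bears the ethoxy group, and its neighbour C3 is a plain methylene end. The product `CCO[C@@H:8]1[C@@H:9](Cl)[C:5](=O)[CH2:3]1` is a four-membered ring of carbons: the bond C9-C8 forms and the bond C5-C3 forms. C9-C5 drops to a single bond, and C3-C8 drops to a single bond as well. The carbonyl oxygen stays on C5, the chlorine on C9, the ethoxy group on C8, so the chlorine and the ethoxy group end on adjacent ring carbons.

How high is the saddle point between the two sides, and how does the answer depend on the level that is asked? A convention has to be fixed before any energy is quoted: the level is B3LYP-D3(BJ)/def2-SVP in the gas phase and the energies are given in electronic energy, unless something else is named; a barrier is counted from the separated molecules. All structures, the saddle point and the minima on both sides, were optimised there; every other level is a single point on those structures.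

What does the geometry's own level say about the climb? The calculation finds a 5.3 kcal/mol barrier in electronic energy above the separated molecules at B3LYP-D3(BJ)/def2-SVP in the gas phase. And the energy between the two sides? It comes out as a reaction energy of -32.3 kcal/mol in electronic energy between the separate, relaxed molecules of the two sides at B3LYP-D3(BJ)/def2-SVP in the gas phase.

What remains when the dispersion term is left out? Then the result is a 10.3 kcal/mol barrier in electronic energy above the separated molecules at B3LYP/def2-SVP//B3LYP-D3(BJ)/def2-SVP in the gas phase. Put as a shift, at B3LYP-D3(BJ)/def2-SVP, in electronic energy, the D3(BJ) dispersion term lowers the barrier, counted from the separated molecules, by 5.0 kcal/mol. The two sides are then separated by a reaction energy of -27.1 kcal/mol in electronic energy between the separate, relaxed molecules of the two sides at B3LYP/def2-SVP//B3LYP-D3(BJ)/def2-SVP in the gas phase.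

What does the next level, with the same basis set, make of the same saddle point? Here one obtains a 2.7 kcal/mol barrier in electronic energy above the separated molecules at PBE0-D3(BJ)/def2-SVP//B3LYP-D3(BJ)/def2-SVP in the gas phase. Against the starting level, going from B3LYP-D3(BJ)/def2-SVP to PBE0-D3(BJ)/def2-SVP//B3LYP-D3(BJ)/def2-SVP, in electronic energy in the gas phase, lowers the barrier, counted from the separated molecules, by 2.6 kcal/mol. For the whole step this level yields a reaction energy of -40.8 kcal/mol in electronic energy between the separate, relaxed molecules of the two sides at PBE0-D3(BJ)/def2-SVP//B3LYP-D3(BJ)/def2-SVP in the gas phase.

Finally, what of the other basis set? The single points return a 3.9 kcal/mol barrier in electronic energy above the separated molecules at PBE0-D3(BJ)/def2-TZVP//B3LYP-D3(BJ)/def2-SVP in the gas phase. They also return a reaction energy of -35.9 kcal/mol in electronic energy between the separate, relaxed molecules of the two sides at PBE0-D3(BJ)/def2-TZVP//B3LYP-D3(BJ)/def2-SVP in the gas phase. As for the barrier's shift, going from B3LYP-D3(BJ)/def2-SVP to PBE0-D3(BJ)/def2-TZVP//B3LYP-D3(BJ)/def2-SVP, in electronic energy in the gas phase, lowers the barrier, counted from the separated molecules, by 1.5 kcal/mol.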